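I start by hunting for the bond that forms and the bond that breaks, and I find them in this drawing. `[Pd+:3](<-[P:4](C(C)(C)C)(C(C)(C)C)C(C)(C)C)([c:2]1c2c(nc(n1)C)n(c(=O)[nH:6]2)-c1cccc(c1)C(=O)C)<-[OH:8][B-:7]([c:5]1ccc(cc1)F)([OH:1])O>>[Pd:3](<-[P:4](C(C)(C)C)(C(C)(C)C)C(C)(C)C)(<-[OH:8][B:7]([OH:1])O)([c:2]1c2[nH:6]c(n(c2nc(C)n1)-c1cc(ccc1)C(=O)C)=O)[c:5]1ccc(cc1)F` Pd3-C5 forms and C5-B7 breaks. The step is the transmetalation of an aryl boronate to palladium. I take each geometry and energy from one source. The neural network potential OrbMol v2 produced the energies and coordinates. Now I read palladium, which carries a positive charge in the start. The phosphine is tri-tert-butylphosphine, bound through P4. Palladium also holds C2, a carbon of a fused ring system. That system has a methyl group on the carbon between its ring nitrogens. Its cyclic urea ring bears H6 on one nitrogen and an acetylphenyl group on the other. The last contact on palladium is O8, a hydroxyl oxygen on boron. Now I read B7, which carries a negative charge. It holds O8, O1, a further hydroxyl and a fluorophenyl ring through C5. That ring is the group that moves. In the end, boron holds only its hydroxyls. Only this step of the coupling was computed, starting from the bound boronate. Where does C5 sit before it moves? The drawing leaves it out, but C5 bridges B7 and Pd3 from the start. How far along is the transfer at the saddle point? Pd3-C5 measures 2.15 Å at the transition state, against 2.37 Å in the first minimum and 2.03 Å in the second minimum. C5-B7 moves from 1.65 Å in the first minimum to 2.02 Å at the transition state. Does C2 take part? Pd3-C2 passes from 1.94 Å through 1.95 Å in the transition state to 1.95 Å. What happens to the oxygen link? In the first minimum Pd3-O8 is 2.19 Å, at the transition state 2.22 Å. B7-O8 is 1.54 Å in the first minimum, 1.46 Å at the transition state and 1.40 Å in the second minimum. What shape does the metal take? At the transition state C5 stands opposite P4, and O8 opposite C2. The angle C5-Pd3-O8 goes from 68° through 78° in the transition structure to 84°. In the first minimum the angle C2-Pd3-O8 is 157°, at the transition state 159°, in the second minimum 163°. Does H6 stay in touch with O1 along the way? The contact H6···O1 moves from 2.1 Å through 2.2 Å at the saddle to 3.9 Å. I check what the energies stand for. The potential approximates ωB97M-V in def2-TZVPD. I line them up now. Numbers mean gas-phase electronic energy, counted from the starting minimum. The path needs a climb of 11.1 kcal/mol to the saddle point. The path was traced from a single initial conformer. I close the ledger. The end lies at -0.5 kcal/mol against the start, which counts as level.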